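For the step `[CH:1]#[N+:5][O-:8].N#CC/[N:9]=[CH:6]/c1ccccc1>>N#CC[N:9]1[CH:1]=[N:5][O:8][C@H:6]1c1ccccc1`, how high is the barrier at each of the levels of theory used, and what is the reaction energy?

Two bonds have to be made, C1-N9 and O8-C6, and as drawn no bond is broken outright. The three atoms C1, N5 and O8 form a chain in the left-hand molecule, with C1 carrying one hydrogen, N5 a formal plus charge and O8 a formal minus charge. In the other molecule, N9 carries the cyanomethyl group, while C6 carries the phenyl ring and one hydrogen. N9-C6 drops to a single bond. C1-N5 is drawn triple on the left and double on the right. In the drawn product the formal charges are gone. The two new bonds tie both ends of the chain to the two atoms of the imine, so a five-membered ring closes through N9, C1, N5, O8 and C6. As drawn, from left to right, this step is a 1,3-dipolar cycloaddition of a nitrile oxide to an imine.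

The saddle point and the minima on both sides were optimised at B3LYP-D3(BJ)/def2-SVP, and every other level is a single-point energy on those geometries. At the saddle point, the reacting atoms form a ring of five atoms. How high is the barrier at the geometry's own level? What does each other level do to that number? And what is the reaction energy at each of them? The setting, unless another is named: electronic energy, B3LYP-D3(BJ)/def2-SVP, the gas phase, with a barrier measured from the separated molecules.

The shifts come before the barriers, beginning with the two levels that share a functional. In electronic energy in the gas phase, the change from B3LYP-D3(BJ)/def2-SVP to M06-2X/6-31G(d)//B3LYP-D3(BJ)/def2-SVP raises the barrier, counted from the separated molecules, by 3.1 kcal/mol. With the basis set exchanged, in electronic energy in the gas phase, the change from B3LYP-D3(BJ)/def2-SVP to M06-2X/def2-TZVP//B3LYP-D3(BJ)/def2-SVP raises the barrier, counted from the separated molecules, by 6.3 kcal/mol. With that basis set kept and another functional in place, in electronic energy in the gas phase, the change from B3LYP-D3(BJ)/def2-SVP to PBE0-D3(BJ)/def2-TZVP//B3LYP-D3(BJ)/def2-SVP raises the barrier, counted from the separated molecules, by 2.3 kcal/mol. With the basis set of the geometry's own level and another functional, in electronic energy in the gas phase, the change from B3LYP-D3(BJ)/def2-SVP to ωB97X-D/def2-SVP//B3LYP-D3(BJ)/def2-SVP raises the barrier, counted from the separated molecules, by 3.7 kcal/mol.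

Now the barriers themselves, in the same order of levels. On the geometries optimised at B3LYP-D3(BJ)/def2-SVP, the saddle point's and those of the minima on both sides, the barrier in electronic energy above the separated molecules in the gas phase comes to 7.9 kcal/mol at B3LYP-D3(BJ)/def2-SVP, 11.0 kcal/mol at M06-2X/6-31G(d), 14.2 kcal/mol at M06-2X/def2-TZVP, 10.2 kcal/mol at PBE0-D3(BJ)/def2-TZVP and 11.6 kcal/mol at ωB97X-D/def2-SVP.

The reaction energies take the same order, between the two reactants and the ring product. The geometry's own level opens the series with a reaction energy that comes to -35.1 kcal/mol in electronic energy between the separate, relaxed molecules of the two sides at B3LYP-D3(BJ)/def2-SVP in the gas phase. Next stands a reaction energy that comes to -44.1 kcal/mol in electronic energy between the separate, relaxed molecules of the two sides at M06-2X/6-31G(d)//B3LYP-D3(BJ)/def2-SVP in the gas phase. Exchanging the basis set brings a reaction energy that comes to -37.8 kcal/mol in electronic energy between the separate, relaxed molecules of the two sides at M06-2X/def2-TZVP//B3LYP-D3(BJ)/def2-SVP in the gas phase. The other functional on that basis set gives a reaction energy that comes to -37.9 kcal/mol in electronic energy between the separate, relaxed molecules of the two sides at PBE0-D3(BJ)/def2-TZVP//B3LYP-D3(BJ)/def2-SVP in the gas phase. The last level in the series gives a reaction energy that comes to -41.5 kcal/mol in electronic energy between the separate, relaxed molecules of the two sides at ωB97X-D/def2-SVP//B3LYP-D3(BJ)/def2-SVP in the gas phase.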